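Note to self: read the drawing before anything else. The drawing: `Clc1ccccc1[C:8]#[C:1][CH2:6][S:7][CH:5]=[CH2:9]>>Clc1ccccc1[C:8]([CH2:9][CH:5]=[S:7])=[C:1]=[CH2:6]`. The ortho-chlorophenyl ring sits on C8, the alkyne carbon triple-bonded to C1. Chlorine stands on the ring carbon next to the one bonded to C8. C1 is joined to the methylene carbon C6, C6 to the sulfur S7, and S7 to the vinyl group, made of C5 and its terminal methylene C9. So C9, C5, S7, C6, C1 and C8 form one chain, with C9 at one end and C8 at the other.

As drawn, from left to right, this step is a propargyl Claisen-type [3,3]-sigmatropic rearrangement to an allene.

Comparing the two sides: C9-C8 forms and S7-C6 breaks. C5-S7 rises to a double bond, C6-C1 rises to a double bond, C1-C8 drops from a triple to a double bond, and C9-C5 drops to a single bond. On the right, C1 is the middle carbon of the allene, between C8 and C6.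

From the structures alone, one would expect a cyclic transition state of six atoms. The forecaster reasoned that a concerted pericyclic shift should pass a single transition state with no intermediate. The forecaster argued that the carbon-sulfur bond was weak and long and that the new carbon-carbon bond had to form at a reluctant alkyne carbon. S7-C6 should therefore stretch substantially before C9-C8 had formed much. The forecaster judged that a shift close to thermoneutral should put the transition state roughly midway between the two ends. The weak carbon-sulfur bond should help the barrier, and conjugation with the ring should help it a little. Bending the linear alkyne toward the cycle should cost extra. The forecaster concluded with one estimate of the barrier from these factors.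

Now the calculation. By bond order is meant the Wiberg bond order in the IAO basis. For the energies, unless something else is named, barriers are counted from the minimum at the reactant end of the path and given in electronic energy, in the gas phase, at B3LYP-D3(BJ)/def2-SVP.

Take C9-C8 and S7-C6 along the path: the point at 24% of the stretch of the path in which the bonds change has an electronic energy at B3LYP-D3(BJ)/def2-SVP in the gas phase of 14.7 kcal/mol above the minimum at the reactant end of the path, with 2.49 Å for C9-C8 (bond order 0.09), 2.09 Å for S7-C6 (0.76).

How many stages does the path have? The blind forecast that the path would run in one stage holds: the path runs in one stage.

Where does the transition state lie? 51% of the stretch of the path in which the bonds change lies before the transition state. The blind forecast that the transition state would be central holds: judged by how far the bond changes have come at the transition state, 48% on average (under 40% early, over 60% late), the transition state is central; the per cent of the stretch says where it lies on the way, which is another measure.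

The climb to that saddle point comes out as a 28.8 kcal/mol barrier at ωB97M-V/def2-TZVP//B3LYP-D3(BJ)/def2-SVP in the gas phase, in electronic energy, above the minimum at the reactant end of the path. On the path itself the climb comes out as a 22.7 kcal/mol barrier at B3LYP-D3(BJ)/def2-SVP in the gas phase, in electronic energy, above the minimum at the reactant end of the path. The blind forecast of 26.0 kcal/mol for the barrier in electronic energy above the minimum at the reactant end of the path at B3LYP-D3(BJ)/def2-SVP in the gas phase turned out 3.3 kcal/mol too high.

On the timing of the two bonds: S7-C6 is half changed at 46% of the stretch of the path in which the bonds change, and C9-C8 is half changed at 56% of that stretch. The blind forecast that S7-C6 would change before C9-C8 along the path has the numbers leaning for it: they put S7-C6 ahead, though not by enough on every measure for a firm call.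

Back to C9-C8 and S7-C6: the point at 74% of the stretch of the path in which the bonds change has an electronic energy at B3LYP-D3(BJ)/def2-SVP in the gas phase of 13.6 kcal/mol above the minimum at the reactant end of the path, with 1.72 Å for C9-C8 (bond order 0.79), 2.57 Å for S7-C6 (0.15).

The point at 74% of that stretch is not the path's end: its energy stands 17.1 kcal/mol above the minimum at the product end of the path. The calculation gives a reaction energy of -3.5 kcal/mol at B3LYP-D3(BJ)/def2-SVP in the gas phase, in electronic energy, between the minima at the two ends of the path.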